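`CC(=O)O[C:3]1=[CH:2][S:9][C@H:7]1C>>CC(=O)O/[C:3]([CH:2]=[S:9])=[CH:7]\C`

`C[C@H:7]1[S:9][CH:2]=[C:3]1c1ccco1>>C/[CH:7]=[C:3](\c1ccco1)[CH:2]=[S:9]`

The two reactions drawn here belong to one class: read from left to right, each is a four-electron ring opening of a 2H-thiete.

The acetoxy member and the 2-furyl member share a four-membered ring that holds one sulfur atom. In this ring C2 and C3 are joined by a double bond, S9 is bonded to C2 and to C7, and C7 is bonded to C3. C7 is a stereocentre and carries a methyl group and a hydrogen. The S9-C7 bond breaks, no bond forms between atoms not already joined, and the ring opens to a chain. C2-C3 drops to a single bond, while S9-C2 and C3-C7 each rise to a double bond. The one group that is changed sits on C3: the acetoxy member has an acetoxy group bound there through its ester oxygen, and the 2-furyl member has a furan ring bound there through the ring carbon next to the ring oxygen. C3 is no end of the breaking bond; it is bonded directly to C7, the carbon that loses S9. Each product is a thioaldehyde, with C2 bearing a hydrogen and a double bond to S9, and with C2 attached to C3 of the C3-C7 double bond. As drawn, the methyl group on C7 and the changed group on C3 stand on the same side of that double bond.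

Each structure is optimised at B3LYP-D3(BJ)/def2-SVP, and the harmonic frequencies are computed on it at the same level; a gap is called only where it is larger than 1.0 kcal/mol; the two barriers have one kind of zero: the reactant at its lowest located minimum; every barrier below is computed at B3LYP-D3(BJ)/def2-SVP in the gas phase; zero-point-corrected means that the zero-point energy of the harmonic vibrations is added to the electronic energy.

In electronic energy the calculation gives 23.0 kcal/mol for the acetoxy member and 21.7 kcal/mol for the 2-furyl member; the gap is 1.3 kcal/mol, and the lower barrier is the 2-furyl member's.

The acetoxy member's barrier stands at 21.5 kcal/mol and the 2-furyl member's at 20.3 kcal/mol in the zero-point-corrected energy: the 2-furyl member has the lower one, by 1.2 kcal/mol.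

With the change of the kind of energy the acetoxy member's barrier moves by -1.5 kcal/mol and the 2-furyl member's by -1.4 kcal/mol; the 2-furyl member's barrier less the acetoxy member's makes a gap of -1.3 kcal/mol before the change and of -1.2 kcal/mol after, a move of 0.1 kcal/mol.

Over 54 counted pairs, made of 45 reactions of this class, 0.9 kcal/mol is the median size of a barrier's move and 0.1 kcal/mol that of a gap's; eight of ten gaps move by 0.4 kcal/mol or less; 37 of the pairs have a gap that is called in electronic energy: in the zero-point-corrected energy the order is kept in 37 of these, turned round in none and too close to call in none; this pair is one of those counted.

Where a further pair of the class comes in, take the gap in electronic energy as the estimate of the gap in the zero-point-corrected energy, usually to within 0.4 kcal/mol; a barrier by itself moves by 0.9 kcal/mol in the median, at least twice as far as a gap (0.1 kcal/mol); these numbers are on the change of the kind of energy alone, not on how true the harmonic treatment is.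

Here the gap moves by 0.1 kcal/mol and so lies within the 0.4 kcal/mol that eight of ten keep; and the order stands: the lower barrier is the 2-furyl member's in electronic energy and in the zero-point-corrected energy.

How often such an estimate holds was counted on some computed cases of the class; for further cases it may hold less often.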